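`CC[n:4]1[n:8][c:6](C2CC2)[o:1][c:7]1=O`

Let us begin with what the drawing gives us. The reactant is a five-membered ring. Going round it we meet N4, N8, C6, O1 and C7. An ethyl group sits on N4, a cyclopropyl group sits on C6, and C7 carries a carbonyl oxygen outside the ring. Here is the step on the board: `CC[n:4]1[n:8][c:6](C2CC2)[o:1][c:7]1=O>>CC[N-:4][N+:8]#[C:6]C1CC1.O=[C:7]=[O:1]`. The step drawn here, read from left to right, is a loss of carbon dioxide from a 1,3,4-oxadiazol-2(3H)-one to a nitrile imine.

Two bonds must break, C6-O1 and N4-C7, and the ring opens. C7-O1 rises to a double bond in the carbon dioxide. In the other product C6 keeps the cyclopropyl group and N4 keeps the ethyl group. N4 bears a formal negative charge, N8 bears a formal positive charge, and C6-N8 is drawn as a triple bond.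

So we have two questions for the board. How high is the saddle point between these two sides, and what does the reaction energy come to? And how far do those numbers differ from one level of theory to another?

Our saddle point and the minima on both sides are optimised at B3LYP-D3(BJ)/def2-SVP, and each of the other levels is a single point on those structures. Unless something else is named, barriers are counted from the reactant at its lowest located minimum and given in electronic energy, in the gas phase, at B3LYP-D3(BJ)/def2-SVP. For the climb to the saddle point, the calculation has a barrier that comes to 51.9 kcal/mol in electronic energy above the reactant at its lowest located minimum at B3LYP-D3(BJ)/def2-SVP in the gas phase. Between the two sides it has a reaction energy that comes to 50.1 kcal/mol in electronic energy between the separate, relaxed molecules of the two sides at B3LYP-D3(BJ)/def2-SVP in the gas phase.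

Let us take the names in turn, and start with the one that changes the basis set alone. There we write down a barrier that comes to 48.8 kcal/mol in electronic energy above the reactant at its lowest located minimum at B3LYP-D3(BJ)/def2-TZVP//B3LYP-D3(BJ)/def2-SVP in the gas phase. Beside it goes a reaction energy that comes to 42.4 kcal/mol in electronic energy between the separate, relaxed molecules of the two sides at B3LYP-D3(BJ)/def2-TZVP//B3LYP-D3(BJ)/def2-SVP in the gas phase. From B3LYP-D3(BJ)/def2-SVP to B3LYP-D3(BJ)/def2-TZVP//B3LYP-D3(BJ)/def2-SVP the barrier, counted from the reactant at its lowest located minimum, falls by 3.1 kcal/mol; both barriers are in electronic energy in the gas phase.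

The next name keeps that basis set and carries another functional. On the board this gives a barrier that comes to 55.9 kcal/mol in electronic energy above the reactant at its lowest located minimum at PBE0-D3(BJ)/def2-TZVP//B3LYP-D3(BJ)/def2-SVP in the gas phase. For the two sides we note a reaction energy that comes to 52.3 kcal/mol in electronic energy between the separate, relaxed molecules of the two sides at PBE0-D3(BJ)/def2-TZVP//B3LYP-D3(BJ)/def2-SVP in the gas phase. From B3LYP-D3(BJ)/def2-SVP to PBE0-D3(BJ)/def2-TZVP//B3LYP-D3(BJ)/def2-SVP the barrier, counted from the reactant at its lowest located minimum, rises by 4.0 kcal/mol; both barriers are in electronic energy in the gas phase.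

Now a name with a different functional and a different basis set. We write a barrier that comes to 54.3 kcal/mol in electronic energy above the reactant at its lowest located minimum at M06-2X/6-311+G(d,p)//B3LYP-D3(BJ)/def2-SVP in the gas phase. Its partner for the two sides is a reaction energy that comes to 52.4 kcal/mol in electronic energy between the separate, relaxed molecules of the two sides at M06-2X/6-311+G(d,p)//B3LYP-D3(BJ)/def2-SVP in the gas phase. From B3LYP-D3(BJ)/def2-SVP to M06-2X/6-311+G(d,p)//B3LYP-D3(BJ)/def2-SVP the barrier, counted from the reactant at its lowest located minimum, rises by 2.4 kcal/mol; both barriers are in electronic energy in the gas phase.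

One name remains, and it returns to the basis set we started from under another functional. The saddle point now stands at a barrier that comes to 58.4 kcal/mol in electronic energy above the reactant at its lowest located minimum at ωB97X-D/def2-SVP//B3LYP-D3(BJ)/def2-SVP in the gas phase. The two sides have a reaction energy that comes to 57.1 kcal/mol in electronic energy between the separate, relaxed molecules of the two sides at ωB97X-D/def2-SVP//B3LYP-D3(BJ)/def2-SVP in the gas phase. From B3LYP-D3(BJ)/def2-SVP to ωB97X-D/def2-SVP//B3LYP-D3(BJ)/def2-SVP the barrier, counted from the reactant at its lowest located minimum, rises by 6.5 kcal/mol; both barriers are in electronic energy in the gas phase.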